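I begin with what the forecaster had. It could see the structures and which bonds change. It could see no number from the calculation. So I start from the same drawing: `CCCC[N@H+:7](Cn1nc(-c2cc3ccccc3oc2=O)oc1=S)[C@:2](Oc1ccccc1)(OC(C)(C)C)[O-:10].[nH:11]1[c:8](=[O:9])cccc1>>c1cccc(O[C@@:2]([OH:10])([N:7](Cn2nc(oc2=S)-c2cc3c(cccc3)oc2=O)CCCC)OC(C)(C)C)c1.c1c[n:11][c:8]([OH:9])cc1`.

The step is a proton relay by way of 2-pyridone which converts a zwitterionic tetrahedral adduct into the neutral form.

I read the drawing before anything else. C2 carries O10, N7, a phenoxy group and a tert-butoxy group. O10 bears the negative charge. N7 bears the positive charge and is bonded to H7. In the pyridone, H11 is bonded to N11 and O9 is drawn double to C8. Two bonds form: O10-H11 and H7-O9. Two bonds break: N7-H7 and N11-H11. In the products, O10 bears the former H11 and O9 bears the former H7. I commit to that reading.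

Now the forecaster's reasoning. It reasoned that separated charges would be poorly stabilised in the gas phase. It reasoned that losing them would make the step strongly downhill. It expected this even after the cost of the tautomer formed from the pyridone. It expected a small barrier because both protons would have to reorganise.

Then the two protons. The forecaster judged O10 the strongest base present. It judged the ring hydrogen of the pyridone fairly acidic. It expected H11 to lie largely on O10 at the saddle point. The forecaster reasoned that the pyridone would then gain pyridonate character. It expected that character to make O9 strongly basic and to draw H7 away from N7. The N7-H7 bond should be clearly stretched at the saddle point, with H7 partly shared. The forecaster reasoned that an early, exothermic step would keep H7 from a full transfer.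

Now the calculation.

The neural network potential OrbMol v2 supplied both energies and geometries. Gas-phase electronic energy is meant, counted from the minimum at the start of the path; at the reactant end the molecules lie together as a single complex.

I take the height of the step. The climb comes out as a 6.6 kcal/mol barrier. The blind forecast of 3.5 kcal/mol for the barrier lies 3.1 kcal/mol under the calculated value. The barrier starts from a single arrangement and conformer of the partners, and a lower one is not ruled out.

Next comes a reaction energy of -1.8 kcal/mol between the two end minima, with the products together as one complex. At this level, and between these minima, the step is less downhill than the forecaster expected.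

Now the geometry, one atom at a time. I begin on the pyridone side. The reactant has N11-H11 measuring 1.04 Å at the path's reactant end. The saddle point has an N11-H11 distance of 1.36 Å in the transition structure. I turn to O9. The product has an H7-O9 distance of 0.99 Å at the end of the path. The saddle point has H7-O9 at 1.41 Å in the transition structure.

Lengths alone leave me wanting a second measure. GFN2-xTB yielded the Wiberg bond orders. On the pyridone side, the saddle point shows an N11-H11 bond order of 0.35 in the transition state and an H7-O9 bond order of 0.26. The two heavy-atom bonds there show a C2-O10 bond order of 1.13 and an O9-C8 bond order of 1.36.

I go to O10. The saddle point carries an O10-H11 bond order of 0.52. The product has O10-H11 measuring 0.99 Å at the end of the path. The saddle point has O10-H11 at 1.14 Å in the transition structure. The forecast of 1.10 Å for O10-H11 is 0.04 Å shorter than the calculated value.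

That leaves N7. The saddle point carries an N7-H7 bond order of 0.62. The reactant has N7-H7 at 1.05 Å at the reactant end of the path. The saddle point has N7-H7 of length 1.14 Å in the transition structure. The guess of 1.22 Å for N7-H7 is 0.08 Å longer than the calculated value. The potential aims to copy ωB97M-V/def2-TZVPD. A shift fitted to DFT on like steps lowered the energy of the saddle point by three tenths of a kcal/mol. Zero-point energy is left out of the electronic energies, and a hydrogen moves in this step.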